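`O=[S:7]1(=O)[CH2:8][CH:10]=[CH:3][CH:2]=[C:4](c2ccccc2Cl)[CH2:1]1`

Keep your eye on C8-S7 and C1-S7 in this reaction: `O=[S:7]1(=O)[CH2:8][CH:10]=[CH:3][CH:2]=[C:4](c2ccccc2Cl)[CH2:1]1>>O=[S:7]=O.Clc1ccccc1[C:4](/[CH:2]=[CH:3]\[CH:10]=[CH2:8])=[CH2:1]`. As drawn, from left to right, this step is a cheletropic loss of sulfur dioxide from a 2,7-dihydrothiepine 1,1-dioxide to a hexa-1,3,5-triene whose middle double bond is cis along the chain. What has to happen at those two bonds? Both break, and no new sigma bond forms anywhere in the step. Now read the reactant, `O=[S:7]1(=O)[CH2:8][CH:10]=[CH:3][CH:2]=[C:4](c2ccccc2Cl)[CH2:1]1`. It is a seven-membered ring, and you walk round it as S7, C8, C10, C3, C2, C4, C1 and back to S7. What does the sulfur carry? Two oxygens, each double-bonded, and its ring neighbours C8 and C1 are methylene carbons with two hydrogens each. The ring holds two carbon-carbon double bonds, C10-C3 and C2-C4, joined by the single bond C3-C2. Are the two halves of the ring alike? No: C4 carries a phenyl ring with a chlorine on the carbon next to the point of attachment, while C10, C3 and C2 each carry one hydrogen. What comes out? S7 departs with its two oxygens as sulfur dioxide, `O=S=O`. The carbons remain as the open chain `[CH2:8]=[CH:10]/[CH:3]=[CH:2]\[C:4](=[CH2:1])c1ccccc1Cl`: C8-C10, C3-C2 and C4-C1 each rise to a double bond, and C10-C3 and C2-C4 each drop to a single bond. C8 and C1 are now the methylene ends of that chain. Counted from the reactant at its lowest located minimum: electronic energies, gas phase, geometries from B3LYP-D3(BJ)/def2-SVP throughout. 19.3 kcal/mol at B3LYP-D3(BJ)/def2-SVP, 24.9 kcal/mol at B3LYP-D3(BJ)/def2-TZVP: this step's barrier moves by +5.6 kcal/mol between the two. The 109 steps of its class computed alike show +4.9 kcal/mol in the median for that change, eight of ten between +4.3 kcal/mol and +5.3 kcal/mol: this step lies over the upper end of that span. The barrier at B3LYP-D3(BJ)/def2-SVP with the class's median added came within 0.6 kcal/mol of the barrier at B3LYP-D3(BJ)/def2-TZVP in eight of ten or more of these steps: allow for as much on a next step of the class. Left as it stands, this step's 19.3 kcal/mol at B3LYP-D3(BJ)/def2-SVP lies 5.6 kcal/mol from its barrier at B3LYP-D3(BJ)/def2-TZVP; once the median is added the distance is 0.7 kcal/mol (the sum: 24.2 kcal/mol): outside the allowance. This step is itself among the 109 steps counted. B3LYP-D3(BJ)/def2-TZVP puts this step's barrier too low: on the same geometries ωB97M-V/def2-TZVP gives 36.8 kcal/mol.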